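Start from the one thing beyond question, the drawing: `CC(C)/[CH:9]=[CH:8]/[CH2:3][S:5][C:1]#[N:2]>>CC(C)[C@@H:9]([CH:8]=[CH2:3])[N:2]=[C:1]=[S:5]`. The forecaster pictured a single cyclic transition state with a ring of six atoms through S5, C1, N2, C9, C8 and C3. As drawn, from left to right, this step is a [3,3]-sigmatropic rearrangement of an allylic cyanate or thiocyanate to an isocyanate or isothiocyanate.

The drawing itself settles a few things. S5-C3 breaks and N2-C9 forms. C8-C9 drops to a single bond, and C3-C8 rises to a double bond. C1-S5 rises to a double bond as well, and N2-C1 drops from a triple to a double bond. The isopropyl group sits on C9, and C3 is a methylene end in the reactant.

What the drawing leaves open is how high the pass is, how stretched the two bonds are at the top of it, and where along the path that top stands. The forecaster reasoned that the isothiocyanate product would be considerably more stable than the thiocyanate. It reasoned that the thiocyanate group would be a good leaving group. It argued that the isopropyl group would donate electron density to C9 and would lower the barrier that way. It expected the same group to let S5-C3 stretch further before much bonding at N2 was needed. The forecaster assumed that the isopropyl group would make the nitrogen approach from a distance, so that N2-C9 should stay long at the transition state. It expected S5-C3 to be long as well, since the sulfur-carbon bond would be intrinsically long and would break readily. The forecaster judged that both bonds would be substantially stretched with neither completely made or broken. The forecaster concluded from this and from the exergonic product side that the transition state should be central.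

Now to the calculation, one question at a time. How long is the forming bond at the transition state? The optimised structure has N2-C9 at 2.18 Å at the transition state, with N2-C9 at 1.44 Å at the product end of the path beside it. The blind forecast of 2.25 Å for N2-C9 at the transition state is 0.07 Å longer than the calculated value and counts as a hit.

For the breaking bond, the starting length is needed too: S5-C3 at 1.88 Å at the reactant end of the path, then S5-C3 at 2.63 Å at the transition state. The forecast of 2.45 Å for S5-C3 is 0.18 Å shorter than the calculated value.

Lengths alone leave open how far each bond has come, and any measure of that needs a definition: by bond order is meant the Wiberg bond order in the IAO basis, by charge the IAO charge, at B3LYP-D3(BJ)/def2-SVP. With that settled, the two bonds in question show N2-C9 with a bond order of 0.28 at the transition state and S5-C3 with a bond order of 0.30. N2-C9 stands at 28% of its change in bond order, and S5-C3 stands at 68% of its change in bond order. On average the two forming and breaking bonds stand at 48% of their change in bond order. Turning to the position of the saddle point, the blind forecast that the transition state would be central holds: the saddle point is central.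

Which of the two bonds moves on ahead of the other? S5-C3 is further along than N2-C9 at the transition state. Along the path S5-C3 changes before N2-C9. And is there any break in the path, any place where one event stops and another begins? The path runs in one stage.

What of the other bonds in the ring? The three-carbon chain carries C3-C8 with a bond order of 1.56 at the transition state and C8-C9 with a bond order of 1.39. The unit of sulfur, carbon and nitrogen carries C1-S5 with a bond order of 1.51 and N2-C1 with a bond order of 2.41.

What happens to the charges on the atoms that change partners? At sulfur there is a charge of 0.22 e on S5 at the reactant end of the path, then a charge of -0.02 e on S5 at the transition state. At nitrogen there is a charge of -0.24 e on N2 at the reactant end of the path, then a charge of -0.33 e on N2 at the transition state. The two carbon ends of the chain need the same check. One of them has a charge of -0.29 e on C3 at the reactant end of the path, then a charge of -0.21 e on C3 at the transition state. The other has a charge of -0.10 e on C9 at the reactant end of the path, then a charge of 0.03 e on C9 at the transition state.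

That leaves the energies, and a sceptic asks first how they are counted: unless something else is named, an energy here is a free energy (harmonic, 1 atm) at B3LYP-D3(BJ)/def2-TZVP on geometries from B3LYP-D3(BJ)/def2-SVP in the gas phase and a barrier is counted from the minimum at the reactant end of the path. How do the two ends of the path compare? The calculation reports a -5.3 kcal/mol reaction energy between the minima at the two ends of the path, in free energy (harmonic, 1 atm) at B3LYP-D3(BJ)/def2-TZVP//B3LYP-D3(BJ)/def2-SVP in the gas phase. And what is the price of reaching the transition state? The last quantity is a barrier that comes to 19.2 kcal/mol above the minimum at the reactant end of the path, in free energy (harmonic, 1 atm) at B3LYP-D3(BJ)/def2-TZVP//B3LYP-D3(BJ)/def2-SVP in the gas phase. The blind forecast of 24.0 kcal/mol for the barrier in free energy (harmonic, 1 atm) above the minimum at the reactant end of the path at B3LYP-D3(BJ)/def2-TZVP//B3LYP-D3(BJ)/def2-SVP in the gas phase lies 4.8 kcal/mol over the calculated value. For steps of this kind the more reliable ωB97M-V/def2-TZVP puts the barrier about 8 kcal/mol higher than B3LYP-D3(BJ)/def2-TZVP does.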